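Let us put the step on the board and start with the groups: `CCC[CH2:4][OH:7].CCC[N:6]=[CH2:2]>>CCC[CH:4]=[O:7].CCC[NH:6][CH3:2]`. On the left, C4 carries a propyl chain, O7 and H4 along with a second hydrogen, and O7 carries H7. In the other molecule, N6 carries a propyl chain and is double-bonded to C2, a methylene end. The step drawn here, read from left to right, is an uncatalysed transfer of two hydrogens from an alcohol to an imine.

Now we compare the two sides of the arrow. H4-C2 forms and H7-N6 forms, while H4-C4 breaks and O7-H7 breaks. C4-O7 rises to a double bond, and C2-N6 drops to a single bond. On the right, `CCC[CH:4]=[O:7]` has C4 as its carbonyl carbon, and `CCC[NH:6][CH3:2]` has N6 bearing the former H7 and a methyl group built on C2.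

The calculation locates the saddle point and the minima on both sides at B3LYP-D3(BJ)/def2-SVP. Every other level is a single point on those geometries. So we have three questions for the board. How high is this saddle point at each level? What does the reaction energy come to at each? And how far does each barrier stand from the one at the geometry's own level?

Unless something else is named, barriers are counted from the separated molecules and given in electronic energy, in the gas phase, at B3LYP-D3(BJ)/def2-SVP. Our starting entry is an 18.3 kcal/mol barrier at B3LYP-D3(BJ)/def2-SVP in the gas phase, in electronic energy, above the separated molecules. Enlarging the basis set, we write down a 23.6 kcal/mol barrier at B3LYP-D3(BJ)/def2-TZVP//B3LYP-D3(BJ)/def2-SVP in the gas phase, in electronic energy, above the separated molecules. We then change functional and keep that basis set, which gives a 29.4 kcal/mol barrier at M06-2X/def2-TZVP//B3LYP-D3(BJ)/def2-SVP in the gas phase, in electronic energy, above the separated molecules. The remaining functional brings a 26.6 kcal/mol barrier at ωB97X-D/def2-TZVP//B3LYP-D3(BJ)/def2-SVP in the gas phase, in electronic energy, above the separated molecules.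

Now the other end of the path, with the products set against the reactants. The geometry's own level has a -10.2 kcal/mol reaction energy at B3LYP-D3(BJ)/def2-SVP in the gas phase, in electronic energy, between the separate, relaxed molecules of the two sides. In the next column we enter a -8.4 kcal/mol reaction energy at B3LYP-D3(BJ)/def2-TZVP//B3LYP-D3(BJ)/def2-SVP in the gas phase, in electronic energy, between the separate, relaxed molecules of the two sides. Beside it stands a -7.2 kcal/mol reaction energy at M06-2X/def2-TZVP//B3LYP-D3(BJ)/def2-SVP in the gas phase, in electronic energy, between the separate, relaxed molecules of the two sides. The final entry in this row is a -9.4 kcal/mol reaction energy at ωB97X-D/def2-TZVP//B3LYP-D3(BJ)/def2-SVP in the gas phase, in electronic energy, between the separate, relaxed molecules of the two sides.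

Back to the saddle point, taking each barrier against the starting entry, in the same order. From B3LYP-D3(BJ)/def2-SVP to B3LYP-D3(BJ)/def2-TZVP//B3LYP-D3(BJ)/def2-SVP the barrier, counted from the separated molecules, rises by 5.3 kcal/mol; both barriers are in electronic energy in the gas phase. For the next level, from B3LYP-D3(BJ)/def2-SVP to M06-2X/def2-TZVP//B3LYP-D3(BJ)/def2-SVP the barrier, counted from the separated molecules, rises by 11.1 kcal/mol; both barriers are in electronic energy in the gas phase. And for the remaining level, from B3LYP-D3(BJ)/def2-SVP to ωB97X-D/def2-TZVP//B3LYP-D3(BJ)/def2-SVP the barrier, counted from the separated molecules, rises by 8.3 kcal/mol; both barriers are in electronic energy in the gas phase.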